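`CO[C:2]1=[CH:6]C[CH:7]=[CH:1]1.C[CH:5]=[O:3]`

Let us start with the bonds. C6-C5 forms and C7-O3 forms; these are the two new bonds. Inside the ring of `CO[C:2]1=[CH:6]C[CH:7]=[CH:1]1`, C6-C2 drops to a single bond, C1-C7 drops to a single bond, and C2-C1 rises to a double bond. In the aldehyde `C[CH:5]=[O:3]`, C5-O3 drops to a single bond. Follow the labels round: C6, C2, C1, C7, O3, C5 and back to C6. At the transition state the reacting atoms form a ring of six atoms, and its shape is endo. What comes out is the bicyclic ether `CO[C:2]1=[CH:1][C@@H:7]2C[C@H:6]1[C@H:5](C)[O:3]2`, with the methoxy group still on C2.

Now you ask me: how high is the barrier? Before I answer, I ask you something back. High above what, and according to which calculation? One saddle point can carry several numbers, all of them correct, so you need a convention. Ours is this: barriers are counted from the separated molecules; unless something else is named they are given in electronic energy, in the gas phase, at ωB97M-V/def2-TZVP//B3LYP-D3(BJ)/def2-SVP.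

With that settled, the climb to the saddle point is a barrier in electronic energy above the separated molecules at ωB97M-V/def2-TZVP//B3LYP-D3(BJ)/def2-SVP in the gas phase that comes to 18.4 kcal/mol.

Where else can you begin counting? Two molecules that meet can stay side by side for a while before any bond changes, and you may begin your count at that point too. Counting that way you have a barrier in electronic energy above the complex of the two partners at ωB97M-V/def2-TZVP//B3LYP-D3(BJ)/def2-SVP in the gas phase that comes to 20.1 kcal/mol. How far apart do the two zeros lie at the level of the geometry itself? There, counted from the complex of the two partners the barrier in electronic energy at B3LYP-D3(BJ)/def2-SVP in the gas phase is 4.2 kcal/mol higher than counted from the separated molecules. The depth of the complex is no sharp number here: in a double-zeta basis close partners borrow each other's basis functions, and that lowers both the complex and the transition state by a few kcal/mol against the separated molecules.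

Next, keep every geometry as it is and change only the level. What does each one say? Side by side: on the geometries optimised at B3LYP-D3(BJ)/def2-SVP, the saddle point's and those of the minima on both sides, the barrier in electronic energy above the separated molecules in the gas phase comes to 14.7 kcal/mol at B3LYP-D3(BJ)/def2-SVP, 13.7 kcal/mol at B3LYP-D3(BJ)/6-31G(d), 18.1 kcal/mol at M06-2X/6-311+G(d,p), 20.4 kcal/mol at ωB97X-D/def2-TZVP and 18.4 kcal/mol at ωB97M-V/def2-TZVP.

You can also read each of these against the geometry's own level. Take the other small basis to begin with: going from B3LYP-D3(BJ)/def2-SVP to B3LYP-D3(BJ)/6-31G(d)//B3LYP-D3(BJ)/def2-SVP, in electronic energy in the gas phase, moves the barrier, counted from the separated molecules, by 0.9 kcal/mol, which counts as about the same. Change the functional and the basis, and going from B3LYP-D3(BJ)/def2-SVP to M06-2X/6-311+G(d,p)//B3LYP-D3(BJ)/def2-SVP, in electronic energy in the gas phase, raises the barrier, counted from the separated molecules, by 3.4 kcal/mol. And the last one to set against it? Here, going from B3LYP-D3(BJ)/def2-SVP to ωB97X-D/def2-TZVP//B3LYP-D3(BJ)/def2-SVP, in electronic energy in the gas phase, raises the barrier, counted from the separated molecules, by 5.7 kcal/mol.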